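The bonds that have to be made in `[Cl:4][C:8][Cl:2].CCOC(=O)C(C)(C)[C:7]#[CH:5]>>CCOC(=O)C(C)(C)[C:7]1=[CH:5][C@@:8]1([Cl:4])[Cl:2]` are C8-C5 and C8-C7. The two reactants are the carbene `Cl[C]Cl` and the alkyne `C#CC(C)(C)C(=O)OCC`, and the product is `CCOC(=O)C(C)(C)C1=CC1(Cl)Cl`. The step drawn here, read from left to right, is an addition of a singlet carbene to an alkyne (a cyclopropene forms).

The carbene carbon is C8. It carries two chlorine atoms, Cl4 and Cl2, and no hydrogen, and as drawn it has just these two bonds. The alkyne is terminal. Its end carbon, C5, carries a hydrogen and nothing else besides the triple bond to C7. The inner carbon, C7, carries the one substituent of the alkyne. That substituent begins at a quaternary carbon directly beside C7, and this carbon holds two methyl groups and an ethyl ester group, attached through the carbonyl carbon. The carbonyl carbon of the ester stands two bonds from C7 and three bonds from C5, so the two alkyne carbons are unlike ends: one bears hydrogen, the other a fully substituted carbon.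

Between the drawn structures, C8-C5 forms and C8-C7 forms, which joins C8 to both alkyne carbons. C5-C7 drops from a triple to a double bond. No bond is drawn as broken, and every atom of both reactants is present in the product. Cl4-C8 and C8-Cl2 are drawn as single bonds on both sides of the arrow.

The product contains a three-membered ring made up of three carbon atoms, with one double bond inside it. Around that ring, the double bond joins C5 and C7, and C8 is the third member. C5 still bears its hydrogen, and C7 still bears the quaternary carbon with its two methyl groups and its ester group. C8 now has four bonds, to Cl4, Cl2, C5 and C7, and so it is the ring carbon with two chlorine atoms.

Counted from the complex of the two partners, the energies are electronic, at B3LYP-D3(BJ)/def2-SVP in the gas phase; how far a bond has come is measured by the share made of its change in Wiberg bond order from end to end of the path. The barrier comes to 2.3 kcal/mol, the reaction energy to -68.1 kcal/mol. At the saddle point C8-C5 measures 2.58 Å (bond order 0.27) and C8-C7 measures 2.15 Å (bond order 0.28). At the saddle point the two forming bonds have come 24% of their way on the mean; its class, 141 steps computed alike, has a median of 26%, with eight of ten from 19% to 36%: this step lies inside that span. Halved at the median of their reaction energies, -64.2 kcal/mol, these steps show a median of 25% at the saddle points of the more downhill half and of 31% in the other half: in this class the bonds have come less far at the saddle points of the more downhill steps; this step is of the more downhill half. Three classes, computed alike and ordered by their median reaction energies, each with that median and, behind it, the median of how far the bonds have come at its saddle points: this step's class, 141 steps: -64.2 kcal/mol, 26%; a 1,3-dipolar cycloaddition of a nitrone to an imine, 70 steps: -11.9 kcal/mol, 44%; a 1,5-electrocyclisation of a vinyldiazo compound to a 3H-pyrazole, 77 steps: -3.9 kcal/mol, 41%. Within 10 points of the median of this step's class: there lie eight of ten or more of its steps, and so much a next step of the class has to allow for; less far the more downhill that next step is. At the more reliable ωB97M-V/def2-TZVP the median reaction energy for the 1,5-electrocyclisation of a vinyldiazo compound to a 3H-pyrazole would be about -11 kcal/mol in place of -3.9 kcal/mol.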